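Study notes on one step, reaction as drawn: `COC(=O)[C@@H]1C[C@@H:6]2[N:3]=[N:4][C@H:8]1[CH:5]=[N:9]2>>COC(=O)[C@@H]1C[CH:6]=[N:9][CH:5]=[CH:8]1.[N:4]#[N:3]`.

On seeing the nitrogen bridge, the forecaster reasoned that the new triple bond of free dinitrogen would supply a very large driving force. As drawn, from left to right, this step is a retro-Diels-Alder loss of dinitrogen from the bicyclic adduct of an azine and an alkene.

First I want the atoms straight, because they are easy to swap. The reactant is a bicycle built on a six-membered ring of C6, N9, C5, C8, the ester-bearing carbon and a methylene carbon. C6 carries one hydrogen and is bonded to N3, N9 and the methylene carbon. C8 carries one hydrogen and is bonded to N4, C5 and the ester-bearing carbon. N3 and N4 form a two-atom bridge across the ring, joined by a double bond, with N3 hanging on C6 and N4 hanging on C8. C5 and N9 share the ring's double bond. Two bonds break, C8-N4 and N3-C6, and the two bridge nitrogens leave as dinitrogen. In the ring, C8-C5 rises to a double bond, C6-N9 rises to a double bond, and N9-C5 drops to a single bond. What stays behind is a six-membered ring with two double bonds, and the ester group is still on its saturated carbon.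

Back to the forecast. From the large driving force the forecaster concluded that the transition state should come early. Both breaking bonds should be only partly stretched there. The forecaster argued that breaking N3-C6 would place positive or radical character on C6. The forecaster expected the lone pair of N9 to stabilise that character. Breaking C8-N4 would leave C8 next to C5, which should offer less help. The forecaster expected N3-C6 to be the longer of the two at the transition state, with C8-N4 the shorter. The forecaster judged that this bridge should leave with ease near room temperature, and it inferred a figure for the barrier from that.

Now the calculation, energies to begin with. Barriers are counted from the minimum at the reactant end of the path; unless something else is named they are given in free energy (harmonic, 1 atm), in the gas phase, at ωB97M-V/def2-TZVP//B3LYP-D3(BJ)/def2-SVP. The path has a single stage. Between the two ends of the step stands a reaction energy in free energy (harmonic, 1 atm) between the minima at the two ends of the path at ωB97M-V/def2-TZVP//B3LYP-D3(BJ)/def2-SVP in the gas phase that comes to -44.4 kcal/mol.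

The climb itself is a barrier in free energy (harmonic, 1 atm) above the minimum at the reactant end of the path at ωB97M-V/def2-TZVP//B3LYP-D3(BJ)/def2-SVP in the gas phase that comes to 8.6 kcal/mol. The blind forecast of 17.0 kcal/mol for the barrier in free energy (harmonic, 1 atm) above the minimum at the reactant end of the path at ωB97M-V/def2-TZVP//B3LYP-D3(BJ)/def2-SVP in the gas phase was 8.4 kcal/mol too high.

Next, the geometry of the bridge. In the starting structure it is anchored by C8-N4 at 1.51 Å at the reactant end of the path and N3-C6 at 1.51 Å. The stretched structure brings C8-N4 at 1.87 Å at the transition state. The forecast of 2.00 Å for C8-N4 was 0.13 Å too long, which counts as a hit. On the C6 side there is N3-C6 at 1.78 Å. The forecast of 2.20 Å for N3-C6 was 0.42 Å too long. Side by side, N3-C6 at the transition state, 1.78 Å, is shorter than C8-N4, 1.87 Å. The forecast that N3-C6 would be the longer of the two does not hold.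

That leaves the question of how far the electrons have moved, so I need the yardstick: by bond order is meant the Wiberg bond order in the IAO basis, by charge the IAO charge, at B3LYP-D3(BJ)/def2-SVP. The two bonds on their way out carry a bond order of 0.56 for C8-N4 at the transition state and a bond order of 0.60 for N3-C6. The departing nitrogens show a bond order of 2.33 for N4-N3. Around the ring stand a bond order of 1.26 for C8-C5, a bond order of 1.26 for C6-N9 and a bond order of 1.58 for N9-C5.

As progress, C8-N4 stands at 41% of its change in bond order, and N3-C6 stands at 36% of its change in bond order. C8-N4 and N3-C6 are about equally far along at the transition state, with a synchronicity of 0.94 at the transition state. On average the two breaking bonds stand at 38% of their change in bond order at the transition state. The blind forecast that the transition state would be early holds: the saddle point is early.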